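`[CH:1]#[N+:8][CH2-:4].Clc1cccc([C:6]#[CH:5])c1>>Clc1cccc([C:6]2=[CH:5][CH2:4][N:8]=[CH:1]2)c1`

`[CH:1]#[N+:8][CH2-:4].Fc1c(F)c(F)c([C:6]#[CH:5])c(F)c1F>>Fc1c(F)c(F)c([C:6]2=[CH:5][CH2:4][N:8]=[CH:1]2)c(F)c1F`

The two reactions shown share their class: either one, taken from left to right as drawn, is a 1,3-dipolar cycloaddition of a nitrile ylide to an alkyne.

In the 3-chlorophenyl member and the pentafluorophenyl member alike, the left-hand side holds the nitrile ylide `[CH:1]#[N+:8][CH2-:4]`, with a carbon-hydrogen end at C1, N8 in the middle and a methylene end at C4. The second molecule on the left is an alkyne with a hydrogen on C5 and the aryl group on C6: `[CH:5]#[C:6]c1cccc(Cl)c1` in the 3-chlorophenyl member, `[CH:5]#[C:6]c1c(F)c(F)c(F)c(F)c1F` in the pentafluorophenyl member. The right-hand side of each reaction is a single molecule with a new five-membered ring. The ring atoms run C1, N8, C4, C5, C6. Two bonds are new on the right: C1-C6 and C4-C5. The triple bond between C6 and C5 is gone, and C6-C5 is a double bond in the ring. The carbon-nitrogen triple bond of the ylide is gone too, with a carbon-nitrogen double bond in the ring in its place.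

The one group changed from member to member is the aryl group, 3-chlorophenyl in one and pentafluorophenyl in the other. On the left it sits on the alkyne carbon C6, on the right on the ring carbon C6: directly on an atom whose bonds change. The 3-chlorophenyl group carries its chlorine two ring bonds away from the carbon attached to C6. The pentafluorophenyl group carries a fluorine on each of its five other ring carbons, two of them next to the carbon attached to C6.

Lower means more negative or less positive, and a lower member is named only where the two differ by more than 1.0 kcal/mol; both reaction energies are defined alike: the difference between the separate, relaxed molecules of the two sides, with the left-hand side subtracted; only the level changes; the reaction energies stay electronic and in the gas phase; at neither level is a structure relaxed again: reactants and products stand as optimised at B3LYP-D3(BJ)/def2-SVP.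

The reaction energies at M06-2X/def2-TZVP are -90.9 kcal/mol (the 3-chlorophenyl member) and -92.3 kcal/mol (the pentafluorophenyl member): the pentafluorophenyl member is lower in reaction energy by 1.4 kcal/mol.

Taken at ωB97M-V/def2-TZVP, the reaction energy is -95.2 kcal/mol in the 3-chlorophenyl member's case and -96.6 kcal/mol in the pentafluorophenyl member's; the two differ by 1.4 kcal/mol, with the pentafluorophenyl member the lower.

The pentafluorophenyl member's reaction energy less the 3-chlorophenyl member's equals the energy of an exchange on paper, in which the pentafluorophenyl member's reaction runs forwards and the 3-chlorophenyl member's backwards.

The shifts from M06-2X/def2-TZVP to ωB97M-V/def2-TZVP are -4.3 kcal/mol (the 3-chlorophenyl member) and -4.3 kcal/mol (the pentafluorophenyl member): the difference stays at -1.4 kcal/mol, the same to the tenth.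

For 330 counted pairs from 305 reactions of the class, a pair's difference changes by a median of 0.2 kcal/mol, against 4.7 kcal/mol for a reaction energy alone, both as sizes; in eight pairs out of ten the change is 0.5 kcal/mol or less; 187 pairs can be ranked at M06-2X/def2-TZVP, and at ωB97M-V/def2-TZVP the ranking is unchanged in 174, reversed in none and lost, as too close, in 13; this pair is one of the pairs counted for the class.

For a pair of the class that was not counted, the difference at ωB97M-V/def2-TZVP can be put equal to the one at M06-2X/def2-TZVP, a rule that is off by 0.5 kcal/mol or less eight times out of ten; the lower member stays the lower in 174 of 187 pairs that can be ranked; for a single reaction energy the median shift is 4.7 kcal/mol: at least twice a difference's 0.2 kcal/mol; the counts compare one setting with the other and give no verdict on either level.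

In this pair the difference is the same to the tenth at both settings, within the rule's 0.5 kcal/mol; at M06-2X/def2-TZVP as at ωB97M-V/def2-TZVP, the lower reaction energy belongs to the pentafluorophenyl member.

How often such an estimate holds was counted on some computed cases of the class; for further cases it may hold less often.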